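Which bonds have to be made and broken in `COB(OC)[C:3]1=[CH:10][C@@H:11]2[CH:2]=[C:1](C)[C@H:7]1[O:6][C:9]2=O>>COB(OC)[c:3]1[cH:7][c:1](C)[cH:2][cH:11][cH:10]1.O=[C:9]=[O:6]`? Two bonds have to break, C11-C9 and C7-O6, and none has to form. Now read the reactant with your finger along the labels. C3, C10, C11, C2, C1 and C7 make up a six-membered ring of carbon, with double bonds at C3-C10 and C2-C1. The boron group with its two methoxy groups stands on C3, and the methyl group stands on C1. What spans the ring? A bridge of two atoms, O6 and C9, runs from C7 to C11, and C9 carries a carbonyl oxygen as well. Cut C11-C9 and C7-O6 and that bridge leaves whole, as `O=[C:9]=[O:6]`, in which O6-C9 rises to a double bond. What stays behind? The same six carbons, now the benzene ring of `COB(OC)[c:3]1[cH:10][cH:11][cH:2][c:1](C)[cH:7]1`, where C11-C2, C11-C10, C1-C7 and C7-C3 gain double-bond character. As drawn, from left to right, this step is a retro-Diels-Alder loss of carbon dioxide from the bicyclic adduct of a 2-pyrone and an alkyne.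

The saddle point and the minima on both sides were optimised at B3LYP-D3(BJ)/def2-SVP, and every other level you meet today is a single point on those structures. That leaves you with open questions. How high is the barrier? How far does the number differ from one level to the next? And what is the reaction energy? Before any number, one convention: energies are given in electronic energy at B3LYP-D3(BJ)/def2-SVP in the gas phase, unless something else is named, and a barrier is counted from the reactant at its lowest located minimum.

You will take the shifts ahead of the barriers themselves, one level at a time, in one order throughout. What about a new functional and a new basis set in one move? Going from B3LYP-D3(BJ)/def2-SVP to M06-2X/def2-TZVP//B3LYP-D3(BJ)/def2-SVP, in electronic energy in the gas phase, raises the barrier, counted from the reactant at its lowest located minimum, by 5.2 kcal/mol. Keep the basis set of the geometry and change only the functional: what then? Going from B3LYP-D3(BJ)/def2-SVP to PBE0-D3(BJ)/def2-SVP//B3LYP-D3(BJ)/def2-SVP, in electronic energy in the gas phase, raises the barrier, counted from the reactant at its lowest located minimum, by 3.8 kcal/mol. Now change the basis set on that same functional. Going from B3LYP-D3(BJ)/def2-SVP to PBE0-D3(BJ)/def2-TZVP//B3LYP-D3(BJ)/def2-SVP, in electronic energy in the gas phase, raises the barrier, counted from the reactant at its lowest located minimum, by 2.8 kcal/mol. One further functional remains, on the basis set of the geometry. Going from B3LYP-D3(BJ)/def2-SVP to ωB97X-D/def2-SVP//B3LYP-D3(BJ)/def2-SVP, in electronic energy in the gas phase, raises the barrier, counted from the reactant at its lowest located minimum, by 5.1 kcal/mol.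

You have the shifts; what are the barriers themselves? With the saddle point and the minima on both sides kept as optimised at B3LYP-D3(BJ)/def2-SVP, the barrier in electronic energy above the reactant at its lowest located minimum in the gas phase comes to 15.9 kcal/mol at B3LYP-D3(BJ)/def2-SVP, 21.1 kcal/mol at M06-2X/def2-TZVP, 19.7 kcal/mol at PBE0-D3(BJ)/def2-SVP, 18.7 kcal/mol at PBE0-D3(BJ)/def2-TZVP and 21.0 kcal/mol at ωB97X-D/def2-SVP.

Now the reaction energies, level by level in the same order. Start from the level of the geometry, where the calculation has a reaction energy of -42.2 kcal/mol in electronic energy between the separate, relaxed molecules of the two sides at B3LYP-D3(BJ)/def2-SVP in the gas phase. Next stands a reaction energy of -41.0 kcal/mol in electronic energy between the separate, relaxed molecules of the two sides at M06-2X/def2-TZVP//B3LYP-D3(BJ)/def2-SVP in the gas phase. Then comes a reaction energy of -35.2 kcal/mol in electronic energy between the separate, relaxed molecules of the two sides at PBE0-D3(BJ)/def2-SVP//B3LYP-D3(BJ)/def2-SVP in the gas phase. After that you have a reaction energy of -38.5 kcal/mol in electronic energy between the separate, relaxed molecules of the two sides at PBE0-D3(BJ)/def2-TZVP//B3LYP-D3(BJ)/def2-SVP in the gas phase. The last of the five is a reaction energy of -38.7 kcal/mol in electronic energy between the separate, relaxed molecules of the two sides at ωB97X-D/def2-SVP//B3LYP-D3(BJ)/def2-SVP in the gas phase.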